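`[CH:8]#[N+:1][CH2-:3].C1CO[CH:6]=[CH:7]C1>>C1CO[C@H:6]2[CH2:3][N:1]=[CH:8][C@H:7]2C1`

`C[C:8]#[N+:1][CH2-:3].C1CO[CH:6]=[CH:7]C1>>C[C:8]1=[N:1][CH2:3][C@@H:6]2OCCC[C@H:7]12`

Each of the two reactions drawn here, read from left to right, is a 1,3-dipolar cycloaddition of a nitrile ylide to an alkene.

Both the hydrogen member and the methyl member use the same alkene and make the same pair of new bonds. This alkene is a six-membered ring holding one oxygen and one carbon-carbon double bond. The double bond joins C6 and C7, and C6 also carries the ring oxygen. The other molecule in each reaction is the nitrile ylide, a chain of three atoms: C8 is triply bonded to N1, which bears a positive charge, and N1 is singly bonded to C3, a methylene end with a negative charge. The two ends of that chain, C8 and C3, bond to the alkene: C8-C7 forms and C3-C6 forms. C7-C6 drops to a single bond. No bond breaks outright in either reaction. One group differs. The hydrogen member has a hydrogen on C8, and the methyl member has a methyl group there. C8 gains a bond in the reaction, so the changed group sits directly on a reacting atom. Each product holds two rings: a new five-membered ring with one nitrogen, fused to the six-membered ring with the oxygen. The new ring carries a carbon-nitrogen double bond, and the product of the methyl member has its methyl group on the carbon of that double bond.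

Two barriers that lie 1.0 kcal/mol or less apart count as too close to call; no structure is optimised anew for either level: the geometries are those of B3LYP-D3(BJ)/def2-SVP; electronic energy and the gas phase apply to every barrier here; the two barriers have the same kind of zero: the separated molecules. The hydrogen member's barrier stands at 17.9 kcal/mol and the methyl member's at 17.1 kcal/mol at B3LYP/def2-SVP, a gap of 0.8 kcal/mol: too close to call. The hydrogen member comes to a barrier of 11.3 kcal/mol at B3LYP-D3(BJ)/def2-SVP, the methyl member to one of 9.8 kcal/mol, a gap of 1.5 kcal/mol with the methyl member as the lower. Between B3LYP/def2-SVP and B3LYP-D3(BJ)/def2-SVP the two barriers move by -6.6 kcal/mol (the hydrogen member) and -7.3 kcal/mol (the methyl member); taken as the methyl member's barrier less the hydrogen member's, the gap is -0.8 kcal/mol at B3LYP/def2-SVP and -1.5 kcal/mol at B3LYP-D3(BJ)/def2-SVP, a move of 0.7 kcal/mol. Taking the counted pairs of the class together, 128 pairs of 130 reactions, the sizes of the moves have these medians: 7.5 kcal/mol for a barrier, 0.5 kcal/mol for a gap; for eight of ten gaps the move is 1.2 kcal/mol or less; the order that is called at B3LYP/def2-SVP, in 90 pairs, stands at B3LYP-D3(BJ)/def2-SVP in 79, is turned round in none and is too close to call in 11; this pair is among those counted. For a further pair of this class, the gap at B3LYP-D3(BJ)/def2-SVP is usually found within 1.2 kcal/mol of the gap at B3LYP/def2-SVP; a barrier by itself moves by 7.5 kcal/mol in the median, at least twice as far as a gap (0.5 kcal/mol); how true either level is lies outside these numbers. The gap of this pair moves by 0.7 kcal/mol, which lies within the 1.2 kcal/mol that covers eight cases of ten; and an order that cannot be called at B3LYP/def2-SVP is called at B3LYP-D3(BJ)/def2-SVP: the lower barrier is the methyl member's.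

How often such an estimate holds was counted on some computed cases of the class; for further cases it may hold less often.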